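How much does the barrier of this step depend on the kind of calculation behind it, and what do I allow for on the next step of its kind?

Take the groups on the reacting atoms in `[H]/N=[C:6](C)\[C:4](O)=[C:9](\N)[O:5]C>>[H]/N=[C:6](/C)[O:5]C.N[C:9]#[C:4]O`: C9 carries an amino group and, through O5, a methoxy group; its double-bond partner C4 carries a hydroxyl group; and C6, joined to C4, carries a methyl group and a double bond to a nitrogen that bears one hydrogen. What changes in this step is this: a carbon-oxygen bond forms, a carbon-carbon bond breaks, a carbon-oxygen bond breaks and a carbon-carbon double bond becomes a triple bond; the class of this step holds steps that start from one molecule, taken from a public data set and computed anew, that share one pattern of such changes with it. The class takes in which changing bonds share an atom and leaves out all else in a structure; in size the members go up to 10 non-hydrogen atoms.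

The reactant is one open-chain molecule, and the step splits it into two. C9-O5 breaks and C6-O5 forms, so the methoxy group passes from C9 to C6. C4-C6 breaks, and the chain parts between the carbon with the hydroxyl group and the carbon with the nitrogen. C9-C4 rises to a triple bond. At the saddle point the reacting atoms C6, C4, C9 and O5 form a ring of four atoms. In one product, C6 now bears O5 in the place of C4. The other product carries the new triple bond, with the amino group on C9 and the hydroxyl group on C4.

Counted from the minimum at the reactant end of the path: electronic energies, gas phase, geometries from B3LYP-D3(BJ)/def2-SVP throughout. At B3LYP-D3(BJ)/def2-SVP this step's barrier is 78.3 kcal/mol, at ωB97M-V/def2-TZVP 79.8 kcal/mol: a move by +1.5 kcal/mol. That move has a median of +0.3 kcal/mol in its class (87 steps computed alike) and runs from -4.0 kcal/mol to +4.1 kcal/mol in eight of ten: this step lies inside that span. A small median move, +0.3 kcal/mol: the allowance is what to mind; for a next step computed alike expect the barrier at ωB97M-V/def2-TZVP within 4.3 kcal/mol of its barrier at B3LYP-D3(BJ)/def2-SVP plus the class's median: it held in eight of ten or more of these steps. Taken as it is, this step's barrier at B3LYP-D3(BJ)/def2-SVP misses the one at ωB97M-V/def2-TZVP by 1.5 kcal/mol; once the median is added the distance is 1.2 kcal/mol (the sum: 78.6 kcal/mol): within the allowance. The 87 steps counted include this step.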